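A: The methylpiperidine arm, the fused benzene ring and the cymene ring stay untouched across `CN1CCC(CCC[C@@H]2Cc3ccccc3[C:5]2=[O:2])CC1.[RuH:6]<-1<-2<-3<-4<-56(<-[NH2:4]CC[N]6S(=O)(=O)C)<-[c]6([cH]5[cH]1[c]2([cH]3[cH]46)C(C)C)C>>CN1CCC(CCC[C@@H]2Cc3ccccc3[C@@H:5]2[OH:2])CC1.[Ru:6]<-1<-2<-3<-4<-56(<-[cH]7[c]5([cH]1[cH]2[c]4(C(C)C)[cH]37)C)[NH:4]CC[N]6S(=O)(=O)C`, where an indanone ketone meets a ruthenium hydride.

B: In kind, the step is a transfer of two hydrogens, one from ruthenium and one from nitrogen, to a carbonyl group.

A: As the drawing has it, C5-H6 and O2-H4 form, and Ru6-H6 and N4-H4 break. Which method carries the work?

B: The origin of both geometries and energies is OrbMol v2, which is a neural network potential.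

A: What sits on the metal?

B: At the start Ru6 bears cymene and a mesylated ethylenediamine. Besides those, H6 sits on Ru6, and N4 holds H4. The carbonyl C5-O2 belongs to the indanone ring, and the carbon beside C5 carries the chain ending in the methylpiperidine.

A: How do the partners lie?

B: The two molecules lie together as a single complex at the start and at the end. In the arrangement computed, the aromatic ring on C5 faces the ring ligand of Ru6.

A: The forecaster was given the drawing, the kind of step, the method and a note on the starting form, but no number. The forecaster judged the step a concerted delivery outside the metal's coordination sphere, with the ketone kept off ruthenium and the polar hydride and proton pair closing a ring on the carbon-oxygen bond. It reasoned that the hydride would lead, C5 being the electrophile, while the proton on N4 lagged, already hydrogen-bonded to O2. It expected the edge-to-face contact between the aromatic ring and the cymene ring to trim the barrier, and it treated the piperidine as a spectator. It judged that the mesyl group left the hydride only mildly reactive, and it reasoned that nitrogen donation would stabilise the amido product. From a hydrogen-bonded start, it expected a modest barrier and a nearly balanced, slightly uphill step. It also expected the metal-hydride bond to stretch in part and the carbon-hydrogen distance to stay long at the transition state.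

B: Now the calculation. The hydride still bridges metal and carbon at the transition state, nearer to carbon, while the proton is on the move. C5-H6 comes to 1.23 Å at the transition state, and at the saddle point Ru6-H6 measures 1.91 Å. The guess for C5-H6 in the transition structure, 1.55 Å, was 0.32 Å too long. On Ru6-H6 at the saddle the forecaster gave 1.74 Å, which is 0.17 Å too short.

A: And the proton?

B: At the saddle point N4-H4 is 1.17 Å, and O2-H4 is 1.33 Å at the saddle point. The angle Ru6-H6-C5 is 152° at the saddle, and the angle N4-H4-O2 is 168° at the transition state. O2-C5 measures 1.32 Å in the transition structure, and at the saddle point Ru6-N4 reads 2.09 Å.

A: What of the two outer points?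

B: No bond lengths are given for the start and the end, as too few were checked.

A: Which level stands behind the energies?

B: OrbMol v2 aims to copy ωB97M-V/def2-TZVPD, and a small network taught at that level on similar steps corrected the electronic energies.

A: Give me the energies, then.

B: Numbers mean gas-phase electronic energy, measured from the first minimum. The step climbs over a 20.2 kcal/mol barrier. Only one starting arrangement and conformer of the partners was followed. On the barrier the forecaster offered 9.0 kcal/mol, which is 11.2 kcal/mol too low.

A: And the balance of the step?

B: The step ends 11.4 kcal/mol above its start, which leaves 8.8 kcal/mol for the reverse step. The guess for the end minus the start, 2.0 kcal/mol, turned out 9.4 kcal/mol too low.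

A: What stays open along the way?

B: The path runs through to the alcohol, and it is less sure that no ion pair, with the hydride alone moved, lies on the way behind a saddle point of its own.

A: What do the energies themselves leave out?

B: The electronic energies include no zero-point energy, while a hydrogen moves in this step.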